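Start with what you can read off the drawing, and look at which groups sit on or next to the reacting atoms: `COC(=O)Oc1ccc[c:1]([C:2](=O)[N:7]=[N+:8]=[N-:6])c1>>COC(=O)Oc1ccc[c:1]([N:7]=[C:2]=O)c1.[N:8]#[N:6]`. As drawn, from left to right, this step is a Curtius rearrangement. Your one starting molecule is `COC(=O)Oc1cccc(C(=O)N=[N+]=[N-])c1`, an acyl azide built on a six-membered benzene ring.

What sits at C1? C1 is a ring carbon, flanked by two ring carbons that each carry a hydrogen, and its substituent is the carbonyl carbon C2. What sits at C2? It bears a doubly bonded oxygen, and besides its bond to C1 it has a single bond to N7. N7 is the inner atom of a chain of three nitrogens: N8 is the central atom, with a formal plus charge, and N6 is the terminal atom, with a formal minus charge.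

What else is on the ring? A methyl carbonate group stands there, joined through an oxygen to a ring carbon, with one ring carbon between that position and C1. None of its bonds appears among the bonds that change.

Which bonds do change? Two bonds break: C1-C2 breaks, and N7-N8 breaks. One new bond forms, C1-N7, and it joins the ring carbon directly to the inner nitrogen.

What is new on the right of the arrow? You now have two molecules. The first is `COC(=O)Oc1ccc[c:1]([N:7]=[C:2]=O)c1`, an isocyanate: C1 bears N7 in place of C2, C2-N7 rises to a double bond, and C2 keeps its oxygen as the end of the new chain. The second is `[N:8]#[N:6]`, a molecule of nitrogen made of N8 and N6, whose bond N8-N6 is drawn double in the azide and triple here.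

In this class one molecule passes through the saddle point; level, geometries and harmonic frequencies: B3LYP-D3(BJ)/def2-SVP; an ideal gas, 298.15 K, 1 atm; barriers count from the reactant at its lowest located minimum. Added here are the changes in zero-point energy and thermal enthalpy and the entropy term, which is minus the temperature times the change in entropy. This reaction's barrier: 41.2 kcal/mol in electronic energy, 35.9 kcal/mol in free energy; the correction is -5.3 kcal/mol. By itself the entropy term is -2.6 kcal/mol: on one molecule's way to the saddle point, translation and nearly all rotation stay as they were. In the 220 reactions counted for this class the median correction is -3.6 kcal/mol, four in five from -4.9 kcal/mol to -3.1 kcal/mol; here it lies under that range. A margin of 1.3 kcal/mol around the electronic barrier less 3.6 kcal/mol took in at least four in five of these reactions: keep it for a further reaction. Here: 37.6 kcal/mol with the median correction, 35.9 kcal/mol by the calculation: 1.7 kcal/mol apart, outside the margin. This step's electronic barrier is better taken from ωB97M-V/def2-TZVP, which on the same geometries gives 31.9 kcal/mol.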